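`C[S@:2](=[O:7])[CH2:4][CH2:3]C(=O)c1ccccc1`

Left side, reading the groups: sulfur S2 carries a methyl group, the oxygen O7 and the methylene carbon C4. C4 is joined to C3, a second methylene carbon. C3 carries the benzoyl group, which puts a ketone carbonyl directly on it, with a phenyl ring on that carbonyl. One of the two hydrogens on C3 is called H3 here. S2 has its configuration drawn, and the sulfur-oxygen link is drawn double. No formal charges anywhere. The reaction as drawn: `C[S@:2](=[O:7])[CH2:4][CH2:3]C(=O)c1ccccc1>>C[S:2][OH:7].O=C(c1ccccc1)[CH:3]=[CH2:4]`. As drawn, from left to right, this step is a sulfoxide syn elimination.

So one molecule on the left, two on the right. Note the connectivity: the sulfoxide oxygen O7 and the hydrogen H3 start on different ends of the C4 and C3 pair, O7 out on sulfur, H3 on the carbon one away from the sulfur-bearing carbon. The hydrogen changes partner in this step: H3-C3 breaks and H3-O7 forms. C4-S2 breaks as well, and that separates the sulfur unit from the carbon chain. C3-C4 rises to a double bond. The phenyl ring, the ketone carbonyl and the methyl group on sulfur are spectators in the drawing: their bonds stay as they are. New on the right: O7 bears the former H3 and stays on S2, now by a single bond, and S2 bears the methyl group and O7 in the sulfenic acid `CSO`; C3 bears one hydrogen and the benzoyl group, and C4 is a terminal methylene end, in the vinyl ketone `C=CC(=O)c1ccccc1`.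

The geometries come from B3LYP-D3(BJ)/def2-SVP; the barriers, electronic energies in the gas phase, count from the reactant at its lowest located minimum. 15.5 kcal/mol at B3LYP-D3(BJ)/def2-SVP, 24.7 kcal/mol at ωB97M-V/def2-TZVP: this step's barrier moves by +9.2 kcal/mol between the two. The class's own record, 35 steps computed alike: a median move of +12.0 kcal/mol, eight of ten from +10.6 kcal/mol to +13.9 kcal/mol: this step lies under the lower end of that span. For a next step of this class computed alike: add the class's median to the barrier at B3LYP-D3(BJ)/def2-SVP and allow for 1.9 kcal/mol: in eight of ten or more of these steps the sum lay that near the barrier at ωB97M-V/def2-TZVP. For this step the sum is 27.5 kcal/mol and the barrier at ωB97M-V/def2-TZVP 24.7 kcal/mol: 2.8 kcal/mol apart, outside the allowance; with nothing added the two barriers lie 9.2 kcal/mol apart; this step is itself among the 35 steps counted.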